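`CC[N:5]1C[C@H:3]1C`

Three atoms make up the ring in which the bonds change at the saddle point: C3, H3 and N5. The starting material `CCN1C[C@H]1C` is an aziridine with an ethyl group on nitrogen and a methyl group on one ring carbon. With labels it reads `CC[N:5]1C[C@H:3]1C`. C3 is the ring carbon that carries the methyl group and the hydrogen H3, and N5 is its direct neighbour in the aziridine. In this step H3 moves from carbon to nitrogen. C3-H3 breaks and N5-H3 forms, and nothing else in the skeleton is redrawn. The product `CC[NH+:5]1C[C-:3]1C` keeps the aziridine intact, now with a formal positive charge on N5 and a formal negative charge on C3.

As someone who makes molecules and reads such results from the outside, I want to know how firmly one quoted barrier stands. The saddle point and the minima on both sides were optimised at B3LYP-D3(BJ)/def2-SVP, and every other method is a single point on those structures. How high is the climb for this hydrogen shift? How much does the answer move when the method is changed? A word on conventions comes before any energy: unless something else is named, an energy here is an electronic energy at B3LYP-D3(BJ)/def2-SVP in the gas phase, and a barrier is counted from the minimum at the reactant end of the path.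

For the climb itself, the calculation gives one value per method: with the saddle point and the minima on both sides kept as optimised at B3LYP-D3(BJ)/def2-SVP, the barrier in electronic energy above the minimum at the reactant end of the path in the gas phase comes to 77.3 kcal/mol at B3LYP/def2-SVP, 78.1 kcal/mol at M06-2X/def2-TZVP, 75.3 kcal/mol at ωB97M-V/def2-TZVP and 77.2 kcal/mol at B3LYP-D3(BJ)/def2-SVP.

Next comes the energy of the charge-separated product relative to the aziridine. At the level of the geometries the calculation gives a reaction energy of 50.8 kcal/mol in electronic energy between the minima at the two ends of the path at B3LYP-D3(BJ)/def2-SVP in the gas phase. The same functional with its correction term left off gives a reaction energy of 51.4 kcal/mol in electronic energy between the minima at the two ends of the path at B3LYP/def2-SVP//B3LYP-D3(BJ)/def2-SVP in the gas phase. The second functional gives a reaction energy of 50.2 kcal/mol in electronic energy between the minima at the two ends of the path at M06-2X/def2-TZVP//B3LYP-D3(BJ)/def2-SVP in the gas phase. The third gives a reaction energy of 49.8 kcal/mol in electronic energy between the minima at the two ends of the path at ωB97M-V/def2-TZVP//B3LYP-D3(BJ)/def2-SVP in the gas phase.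

What remains is each barrier set against the value at the geometries' own level, in the same order of methods. According to the calculation, going from B3LYP-D3(BJ)/def2-SVP to B3LYP/def2-SVP//B3LYP-D3(BJ)/def2-SVP, in electronic energy in the gas phase, moves the barrier, counted from the minimum at the reactant end of the path, by 0.1 kcal/mol, which counts as about the same. For the second functional, going from B3LYP-D3(BJ)/def2-SVP to M06-2X/def2-TZVP//B3LYP-D3(BJ)/def2-SVP, in electronic energy in the gas phase, moves the barrier, counted from the minimum at the reactant end of the path, by 0.9 kcal/mol, which counts as about the same. For the third, going from B3LYP-D3(BJ)/def2-SVP to ωB97M-V/def2-TZVP//B3LYP-D3(BJ)/def2-SVP, in electronic energy in the gas phase, lowers the barrier, counted from the minimum at the reactant end of the path, by 1.9 kcal/mol.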